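I start with what is drawn. The reactant is `Fc1cccc([C:8]([S:7][CH2:6][CH:9]=[CH2:1])=[CH2:4])c1`. C8 carries three things: the fluorinated aryl ring, the terminal methylene C4 through a double bond, and sulfur S7. On the other side of S7 hangs an allyl group: the methylene C6, then C9, then the terminal methylene C1. The product is `Fc1cccc([C:8](=[S:7])[CH2:4][CH2:1][CH:9]=[CH2:6])c1`. I compare the two drawings atom by atom. C4-C1 forms. S7-C6 breaks. C8-S7 rises to a double bond. C6-C9 rises to a double bond. C4-C8 drops to a single bond. C9-C1 drops to a single bond. The six reacting atoms make a ring of six at the transition state, and its shape is a chair.

Now I note what one would expect from the drawings alone. The forecaster reasoned that a shift of this kind passes through one transition state with no intermediate, so the path should run in one stage. The forecaster argued that sulfur binds C6 weakly and that such a bond stretches easily, so the breaking of S7-C6 was expected to come before the making of C4-C1. The forecaster judged that the new carbon-carbon bond would be only partly made while the thione double bond was still developing, so the transition state should be central. For the barrier, the forecaster thought that the weak bond to sulfur and the conjugating aryl group should make the rearrangement easier than that of an oxygen analogue, and it guessed a value on that reasoning.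

I fix my conventions and then walk the path. For the energies: unless something else is named, an energy here is an electronic energy at B3LYP-D3(BJ)/def2-SVP in the gas phase, and a barrier is counted from the minimum at the reactant end of the path. For the bonds: the bond orders are of Wiberg's kind, in the IAO basis.

I look at the reactant end, at the gap between the two methylene carbons and at the bond from sulfur to the allyl group. 4% into the stretch of the path in which the bonds change, the electronic energy at B3LYP-D3(BJ)/def2-SVP in the gas phase stands at 6.7 kcal/mol above the minimum at the reactant end of the path; C4-C1 is 2.73 Å long (bond order 0.05), S7-C6 is 1.90 Å long (0.90).

Next question: where is the top? In the calculation, the transition state comes at 46% of the stretch of the path in which the bonds change. I want the same two bonds at that place. 46% into the stretch of the path in which the bonds change, the electronic energy at B3LYP-D3(BJ)/def2-SVP in the gas phase stands at 18.9 kcal/mol above the minimum at the reactant end of the path; C4-C1 is 2.09 Å long (bond order 0.45), S7-C6 is 2.27 Å long (0.50). On position, the blind forecast that the transition state would be central holds: judged by how far the bond changes have come, the transition state is central.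

Which of the two bonds moves when? C4-C1 reaches half of its change at 48% of the stretch of the path in which the bonds change. S7-C6 reaches half of its change at 48% of that stretch. Then the sequence: the blind forecast that S7-C6 would change before C4-C1 along the path stays open: the calculation does not settle it.

I go on to the product end and check the same two distances again. 96% into the stretch of the path in which the bonds change, the electronic energy at B3LYP-D3(BJ)/def2-SVP in the gas phase stands at 0.6 kcal/mol above the minimum at the reactant end of the path; C4-C1 is 1.58 Å long (bond order 0.93), S7-C6 is 2.85 Å long (0.07). As to the form of the path, the blind forecast that the path would run in one stage holds: the path has a single stage.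

What remains is the height. The path itself has a barrier in electronic energy above the minimum at the reactant end of the path at B3LYP-D3(BJ)/def2-SVP in the gas phase that comes to 18.9 kcal/mol. A single-point energy on the same geometries yields a barrier in electronic energy above the minimum at the reactant end of the path at ωB97M-V/def2-TZVP//B3LYP-D3(BJ)/def2-SVP in the gas phase that comes to 25.7 kcal/mol. The blind forecast of 25.0 kcal/mol for the barrier in electronic energy above the minimum at the reactant end of the path at B3LYP-D3(BJ)/def2-SVP in the gas phase came out 6.1 kcal/mol too high.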